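As drawn, `[N:3]#[C:2][CH2:6][NH:1][CH:9]=[O:7]` is a formamide whose nitrogen N1 carries a hydrogen, the formyl carbon C9 and the methylene carbon C6. C6 in turn bears the cyano group, made of C2 and N3. The carbonyl oxygen O7 sits on C9. The product is `[H]/[N:1]=[CH:9]/[O:7][N:3]=[C:2]=[CH2:6]`. To get there, N1-C6 breaks and O7-N3 forms. Around these two events, C9-N1 rises to a double bond, O7-C9 drops to a single bond, C6-C2 rises to a double bond, and the triple bond of the cyano group becomes a double bond in the drawing. The six atoms O7, C9, N1, C6, C2 and N3 make up the ring of the transition state.

What would one expect from the structures alone? The forecaster reasoned that the reactant gives up amide conjugation and a triple bond in exchange for an oxygen-nitrogen bond and a cumulated system. It expected a costly step whose transition state should look like the product. The forecaster argued that the nitrogen of the cyano group would accept the oxygen poorly and that the cyano group would have to bend. It guessed the barrier on top of what six-membered shifts of this kind should already demand. The forecaster thought that the breaking sigma bond should loosen to build delocalization over both fragments, and that the oxygen would reach across only then. It expected no intermediate and a single transition state.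

Now along the path. A word on conventions: energies are given in electronic energy at B3LYP-D3(BJ)/def2-SVP in the gas phase, unless something else is named, and a barrier is counted from the minimum at the reactant end of the path, and bond orders are Wiberg bond orders in the IAO basis. The two sigma bonds are what to watch on the climb, and the calculation finds that at 27% of the stretch of the path in which the bonds change the energy at B3LYP-D3(BJ)/def2-SVP is 65.3 kcal/mol, with O7-N3 at 2.25 Å (bond order 0.07), N1-C6 at 2.05 Å (0.70). Next, look at the same two distances at the product end of the stretch, where at 100% of that stretch the energy is 88.1 kcal/mol, with O7-N3 at 1.52 Å (bond order 0.84), N1-C6 at 2.85 Å (0.03).

Where does the saddle point sit between these? At this level the transition state lies at 78% of the stretch of the path in which the bonds change. On its position: the blind forecast that the transition state would be late holds: the transition state is late. On the sequence of the two bonds: the forecast that N1-C6 would change before O7-N3 along the path holds: along the path O7-N3 lags behind N1-C6. On the shape of the path: the forecast that the path would run in one stage holds: the path runs in one stage.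

How high is the climb? This level of theory gives a barrier of 91.7 kcal/mol in electronic energy above the minimum at the reactant end of the path at B3LYP-D3(BJ)/def2-SVP in the gas phase, and the second level gives a barrier of 96.0 kcal/mol in electronic energy above the minimum at the reactant end of the path at ωB97M-V/def2-TZVP//B3LYP-D3(BJ)/def2-SVP in the gas phase. On the height: the blind forecast of 48.0 kcal/mol for the barrier in electronic energy above the minimum at the reactant end of the path at B3LYP-D3(BJ)/def2-SVP in the gas phase came out 43.7 kcal/mol too low.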